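Exam question: for the step `CCC(=O)[C@@H:3]([C:6]#[CH:7])[O:2][CH:5]=[CH2:1]>>CCC(=O)[CH:3]=[C:6]=[CH:7][CH2:1][CH:5]=[O:2]`, which bonds change, and what barrier does the calculation give for it?

C1-C7 has to be made and O2-C3 has to be broken. The step drawn here, read from left to right, is a propargyl Claisen-type [3,3]-sigmatropic rearrangement to an allene.

The reactant is a ketone with an ethyl group on one side of its carbonyl carbon and the stereocentre C3 on the other. C3 bears one hydrogen, the ether oxygen O2 and the alkyne carbon C6. O2 links C3 to a vinyl group, in which C5 bears one hydrogen and is double-bonded to the methylene end C1. C6 is triple-bonded to C7, the terminal alkyne carbon, which bears one hydrogen. The two ends of this chain, C1 and C7, are the atoms that bond to each other: C1-C7 forms as a new carbon-carbon single bond. O2-C3 breaks, and the ether link is lost. Four bonds change order. C5-O2 rises to a double bond. C1-C5 drops to a single bond. C3-C6 rises to a double bond. C6-C7 drops to a double bond. At the saddle point the reacting atoms C1, C5, O2, C3, C6 and C7 form a ring of six atoms.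

The product holds two new groups. C3, C6 and C7 make up an allene, with C3 bearing one hydrogen and the ketone carbon, and C7 bearing one hydrogen and the methylene carbon C1. C5 is now an aldehyde carbon, bearing one hydrogen, O2 and C1.

The geometries come from B3LYP-D3(BJ)/def2-SVP; the barriers, electronic energies in the gas phase, count from the reactant at its lowest located minimum. From B3LYP-D3(BJ)/def2-SVP to ωB97M-V/def2-TZVP this step's barrier goes from 25.9 kcal/mol to 32.2 kcal/mol: by +6.3 kcal/mol. Eight of ten of the 112 steps of its class computed alike show a move between +4.0 kcal/mol and +6.5 kcal/mol, with a median of +4.7 kcal/mol: this step lies inside that span. What to allow for on a next step of this class computed alike: 1.8 kcal/mol around the barrier at B3LYP-D3(BJ)/def2-SVP with the class's median added, as in eight of ten or more of these steps. Tried on this step: 30.6 kcal/mol expected, 32.2 kcal/mol found at ωB97M-V/def2-TZVP: off by 1.6 kcal/mol, inside the allowance.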